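I start with the drawing: `C[c:3]1[n:4][n:6][cH:11][n:5][n:8]1.Br[C:7]#[CH:1]>>C[C@:3]12[N:4]=[N:6][C@H:11]([N:5]=[N:8]1)[C:7](Br)=[CH:1]2`. The ring `C[c:3]1[n:4][n:6][cH:11][n:5][n:8]1` has six atoms, four of them nitrogen. It carries a methyl group on C3 and a hydrogen on C11. Its partner `[CH:1]#[C:7]Br` carries bromine on C7 and a hydrogen on C1. The other member has `[CH:1]#[CH:7]`, with a hydrogen on C7. That is the one change. It sits directly on a reacting atom. Two bonds form: C3-C1 and C11-C7. The methyl group and the varied group stand on opposite ends of the new pair of bonds. In the product, N4-N6 and N8-N5 are drawn as double bonds, and C1-C7 has dropped from a triple bond to a double bond. I commit to that reading of the structures.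

What should bromine do? The forecaster reasoned that the filled pi level of the alkyne would govern the barrier. It reasoned that the lone pairs of bromine would push that level up. The forecaster judged that this push would outweigh the inductive pull of the halogen. It argued that bromine would also break the symmetry of the alkyne, and it thought that an uneven transition state would cost less than the symmetric one of the parent. The forecaster expected the bromo member to have the lower barrier, and it put a figure on the gap.

I fix the convention now: unless something else is named, an energy here is an electronic energy at ωB97M-V/def2-TZVP on geometries from B3LYP-D3(BJ)/def2-SVP in the gas phase and a barrier is counted from the separated molecules. The sign comes up front: the blind forecast that the bromo member would have the lower barrier does not hold: the barrier in electronic energy above the separated molecules at ωB97M-V/def2-TZVP//B3LYP-D3(BJ)/def2-SVP in the gas phase for the bromo member, 19.2 kcal/mol, is higher than that for the hydrogen member, 17.9 kcal/mol. The blind forecast of 2.0 kcal/mol for the gap by which the bromo member would lie below the other, both barriers taken in electronic energy above the separated molecules at ωB97M-V/def2-TZVP//B3LYP-D3(BJ)/def2-SVP in the gas phase, came out 3.3 kcal/mol too large. I write the difference between the members down plainly: the barrier in electronic energy above the separated molecules at ωB97M-V/def2-TZVP//B3LYP-D3(BJ)/def2-SVP in the gas phase of the bromo member lies 1.3 kcal/mol above that of the hydrogen member.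

Now the saddle point of each member. For the bonds, bond orders are Wiberg bond orders in the IAO basis, at B3LYP-D3(BJ)/def2-SVP. I ask how far C11-C7 has come at the carbon that carries the change, and then C3-C1. C3-C1 and C11-C7 are about equally far along at the transition state of the bromo member. At the transition state of the hydrogen member, C11-C7 and C3-C1 are about equally far along. The two members are about the same in the mean share of their change in bond order that the two forming bonds have made, the share of its change in bond order that C3-C1 has made, the share of its change in bond order that C11-C7 has made and the synchronicity, all at the transition state. Where on the path do these saddle points sit? The transition state is early in both members.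

Where does the step end? The reaction energy in electronic energy between the separate, relaxed molecules of the two sides at ωB97M-V/def2-TZVP//B3LYP-D3(BJ)/def2-SVP in the gas phase for the bromo member, -44.4 kcal/mol, is lower than that for the hydrogen member, -40.6 kcal/mol.

One check remains: each barrier from the method that built the geometries. The bromo member has a barrier of 15.2 kcal/mol in electronic energy above the separated molecules at B3LYP-D3(BJ)/def2-SVP in the gas phase for the bromo member. The hydrogen member has a barrier of 14.2 kcal/mol in electronic energy above the separated molecules at B3LYP-D3(BJ)/def2-SVP in the gas phase for the hydrogen member.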